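In `FC(F)(F)[C:4]([C:8]1=[C:3]([CH3:7])CCCC1)=[O:9]>>FC(F)(F)/[C:4](=[C:8]1\CCCC[C:3]1=[CH2:7])[OH:9]`, the carbonyl carbon C4 bears a trifluoromethyl group and the oxygen O9, and it is joined to the ring carbon C8. The ring of the reactant has six members. C8 is double-bonded to C3, and C3 carries the methyl carbon C7, whose hydrogen H7 is the atom that moves. The H7-C7 bond breaks and the H7-O9 bond forms. C7-C3 and C8-C4 each rise to a double bond, while C3-C8 and C4-O9 each drop to a single bond. The step drawn here, read from left to right, is a [1,5] sigmatropic shift of hydrogen from a methyl group, cis to the carbonyl group, to the oxygen of an enone or enal, giving a dienol.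

The forecaster reasoned that the ring double bond would hold the methyl group beside the acyl group, so no conformational cost would have to be paid first. It expected the hydrogen to stretch out of its bond to carbon while only partly bonded to oxygen, with no acid or base to assist. It thought the allylic breaking bond and the accepting oxygen should ease the climb. Turning a ketone into an enol was expected to cost energy. The forecaster reasoned that the trifluoromethyl group should destabilise the carbonyl form and that the conjugated diene of the product should recover some stabilisation. It argued that the conjugated tetrasubstituted ring alkene of the reactant and the exocyclic methylene of the product would count against the dienol. The forecaster concluded that the dienol would lie above the ketone.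

The setting, unless another is named: electronic energy, ωB97M-V/def2-TZVP//B3LYP-D3(BJ)/def2-SVP, the gas phase, with a barrier measured from the reactant at its lowest located minimum. The calculation gives a barrier of 31.1 kcal/mol at ωB97M-V/def2-TZVP//B3LYP-D3(BJ)/def2-SVP in the gas phase, in electronic energy, above the reactant at its lowest located minimum. The blind forecast of 38.0 kcal/mol for the barrier in electronic energy above the reactant at its lowest located minimum at ωB97M-V/def2-TZVP//B3LYP-D3(BJ)/def2-SVP in the gas phase lies 6.9 kcal/mol over the calculated value.

Other functionals can be applied to the same geometries: one set of structures, the saddle point and the minima on both sides as optimised at B3LYP-D3(BJ)/def2-SVP, gives a barrier in electronic energy above the reactant at its lowest located minimum in the gas phase of 28.3 kcal/mol at B3LYP-D3(BJ)/def2-SVP, 30.7 kcal/mol at M06-2X/def2-TZVP, 27.1 kcal/mol at PBE0-D3(BJ)/def2-TZVP, 30.3 kcal/mol at ωB97X-D/def2-SVP and 31.1 kcal/mol at ωB97M-V/def2-TZVP. The geometry's own level serves as the reference for the shifts. Going from B3LYP-D3(BJ)/def2-SVP to M06-2X/def2-TZVP//B3LYP-D3(BJ)/def2-SVP, in electronic energy in the gas phase, raises the barrier, counted from the reactant at its lowest located minimum, by 2.4 kcal/mol, and going from B3LYP-D3(BJ)/def2-SVP to ωB97X-D/def2-SVP//B3LYP-D3(BJ)/def2-SVP, in electronic energy in the gas phase, raises the barrier, counted from the reactant at its lowest located minimum, by 2.0 kcal/mol. Going from B3LYP-D3(BJ)/def2-SVP to PBE0-D3(BJ)/def2-TZVP//B3LYP-D3(BJ)/def2-SVP, in electronic energy in the gas phase, lowers the barrier, counted from the reactant at its lowest located minimum, by 1.2 kcal/mol.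

The continuum solvents come last. The barrier, counted from the reactant at its lowest located minimum, moves by 0.3 kcal/mol on the way from the gas phase into a conductor-like polarizable continuum model of toluene, at B3LYP-D3(BJ)/def2-SVP, in electronic energy: the two values count as about the same, and the barrier, counted from the reactant at its lowest located minimum, moves by 0.4 kcal/mol on the way from the gas phase into the SMD (solvation model based on density) continuum model of toluene, at B3LYP-D3(BJ)/def2-SVP, in electronic energy: the two values count as about the same. The barrier, counted from the reactant at its lowest located minimum, moves by 0.6 kcal/mol on the way from the gas phase into a conductor-like polarizable continuum model of acetonitrile, at B3LYP-D3(BJ)/def2-SVP, in electronic energy: the two values count as about the same, and the barrier, counted from the reactant at its lowest located minimum, moves by 0.7 kcal/mol on the way from the gas phase into the SMD (solvation model based on density) continuum model of acetonitrile, at B3LYP-D3(BJ)/def2-SVP, in electronic energy: the two values count as about the same.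

The step ends with a 13.1 kcal/mol reaction energy at ωB97M-V/def2-TZVP//B3LYP-D3(BJ)/def2-SVP in the gas phase, in electronic energy, between the minima at the two ends of the path. The same path has a 14.7 kcal/mol reaction energy at B3LYP-D3(BJ)/def2-SVP in the gas phase, in electronic energy, between the minima at the two ends of the path. The comparison yields a 9.3 kcal/mol reaction energy at ωB97M-V/def2-TZVP//B3LYP-D3(BJ)/def2-SVP in the gas phase, in electronic energy, between the reactant and the product, each at its lowest located minimum. The blind forecast of 7.0 kcal/mol for the reaction energy in electronic energy between the reactant and the product, each at its lowest located minimum at ωB97M-V/def2-TZVP//B3LYP-D3(BJ)/def2-SVP in the gas phase lies 2.3 kcal/mol under the calculated value.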